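A bromine and a hydrogen sit on the outer carbon of each partner, that carbon is double-bonded to the central ketene carbon, and the central carbon in turn carries a doubly bonded oxygen: `O=[C:7]=[CH:9]Br.BrC=[C:8]=[O:3]>>O=[C:7]1[C@H:9](Br)/[C:8](=C/Br)[O:3]1`. The step drawn here, read from left to right, is a [2+2] cycloaddition of two ketenes to a 4-alkylidene beta-lactone (the diketene type).

Both partners are the same molecule, bromoketene, but they react at different bonds, and the labels keep them apart. In one partner the reacting atoms are C7, the central carbon, and C9, the outer carbon. C9 bears the bromine and the hydrogen, and C7 bears an oxygen that carries no label. In the other partner the reacting atoms are C8, the central carbon, and O3, its oxygen. The outer carbon of this partner carries no label and has its own bromine and hydrogen. So one partner reacts at its carbon-carbon double bond and the other at its carbon-oxygen double bond.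

Two bonds form, and each joins one partner to the other. C9-C8 is the new carbon-carbon bond, and C7-O3 is the new carbon-oxygen bond. Within the partners, C9-C7 drops to a single bond, and C8-O3 drops to a single bond. The new ring in the product has four members: C7, C9, C8 and O3. In it, C7 bears its unlabelled oxygen as a carbonyl group, C9 bears the bromine and the hydrogen as a defined stereocentre, and C8 bears a double bond to the unlabelled outer carbon, which stays outside the ring with its bromine and hydrogen.

In this class two molecules meet at the saddle point; level, geometries and harmonic frequencies: B3LYP-D3(BJ)/def2-SVP, gas phase; both barriers count from the separated molecules. Vibrations keep half a quantum each even at absolute zero: the zero-point energy; its change on the way to the saddle point goes into the barrier. A correction of +1.0 kcal/mol leads from 12.1 kcal/mol in electronic energy to 13.1 kcal/mol with zero-point energy. In the 272 reactions counted for this class the median correction is +1.3 kcal/mol, four in five from +0.8 kcal/mol to +1.9 kcal/mol. What to try on a further reaction of the class: add 1.3 kcal/mol, allow a margin of 0.6 kcal/mol; at least four cases in five stayed inside that. Here: 13.4 kcal/mol by the sum, 13.1 kcal/mol by the calculation: 0.3 kcal/mol apart, inside the margin.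

How often such an estimate holds was counted on some computed cases of the class; for further cases it may hold less often.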